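`Cl[C:1]([CH:3]=[CH2:5])=[CH2:4].O=C/[CH:6]=[CH:8]/Cl`

Two bonds have to be made: C5-C8 forms and C4-C6 forms. No bond is broken outright. Inside the diene `Cl[C:1]([CH:3]=[CH2:5])=[CH2:4]`, C5-C3 drops to a single bond, C1-C4 drops to a single bond, and C3-C1 rises to a double bond. In the partner `O=C/[CH:6]=[CH:8]/Cl`, C8-C6 drops to a single bond. What comes out is `O=C[C@H:6]1[CH2:4][C:1](Cl)=[CH:3][CH2:5][C@@H:8]1Cl`, a ring of six atoms as drawn, with the aldehyde group on C6 and a chlorine on C8.

What does the saddle point look like? There the reacting atoms form a ring of six atoms, with the diene s-cis and the approach exo. The saddle point and the minima on both sides of it were optimised at B3LYP-D3(BJ)/def2-SVP; every other level is a single point on those structures.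

A sceptic now asks: how high is the barrier, and how much of that number belongs to the level that was chosen? A convention has to be fixed before any answer: energies are given in electronic energy at B3LYP-D3(BJ)/def2-SVP in the gas phase, unless something else is named, and a barrier is counted from the separated molecules.

What does a change of basis set alone do, with the name of the method kept? The calculation finds that in electronic energy in the gas phase, the change from B3LYP-D3(BJ)/def2-SVP to B3LYP-D3(BJ)/def2-TZVP//B3LYP-D3(BJ)/def2-SVP raises the barrier, counted from the separated molecules, by 3.9 kcal/mol. What happens with another method name in front of that same basis set? Here, in electronic energy in the gas phase, the change from B3LYP-D3(BJ)/def2-SVP to PBE0-D3(BJ)/def2-TZVP//B3LYP-D3(BJ)/def2-SVP raises the barrier, counted from the separated molecules, by 1.4 kcal/mol. Two levels of a third family remain to be asked about. For the one with the geometry's own basis set, in electronic energy in the gas phase, the change from B3LYP-D3(BJ)/def2-SVP to ωB97X-D/def2-SVP//B3LYP-D3(BJ)/def2-SVP raises the barrier, counted from the separated molecules, by 4.4 kcal/mol. For the other, in electronic energy in the gas phase, the change from B3LYP-D3(BJ)/def2-SVP to ωB97X-D/6-311+G(d,p)//B3LYP-D3(BJ)/def2-SVP raises the barrier, counted from the separated molecules, by 6.0 kcal/mol.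

Shifts are differences, and a reader who meets a barrier in a paper meets the whole value. Which values stand behind these four shifts, and from which starting value are they counted? For this one saddle point, the barrier in electronic energy above the separated molecules in the gas phase, always with the saddle point and the minima on both sides as optimised at B3LYP-D3(BJ)/def2-SVP, comes to 12.5 kcal/mol at B3LYP-D3(BJ)/def2-SVP, 16.4 kcal/mol at B3LYP-D3(BJ)/def2-TZVP, 13.9 kcal/mol at PBE0-D3(BJ)/def2-TZVP, 18.4 kcal/mol at ωB97X-D/6-311+G(d,p) and 16.8 kcal/mol at ωB97X-D/def2-SVP.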